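Two cyclobutenes, same ring, one group swapped. `CC(C)(C)O[C@H:1]1[CH:6]=[CH:2][CH2:3]1` has a tert-butoxy group on C1, joined through its oxygen. `C[Si](C)(C)C[C@H:1]1[CH:6]=[CH:2][CH2:3]1` has a (trimethylsilyl)methyl group on C1, joined through a methylene carbon, with the silicon one atom away from C1. The rest of the skeleton is the same: C1, C6, C2 and C3 make up the four-membered ring, with the double bond between C6 and C2 and a methylene at C3. The step is a ring opening. C1-C3 breaks, C1-C6 and C2-C3 rise to double bonds, and C6-C2 drops to a single bond. Both products are trans dienes with the group on the end carbon C1. So the changed group sits right on an atom that loses a bond.

The forecaster reasoned that C1 would turn electron-poor as C1-C3 stretched toward the transition state. It reasoned that a group able to donate electron density would bring the barrier down. The forecaster expected the oxygen lone pairs on C1 to be strong donors into the developing p orbital. The forecaster judged the carbon-silicon sigma bond to be a weaker donor, one atom removed from C1. It expected the tert-butoxy member to have the lower barrier. The forecaster guessed a size for the gap as well.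

The level is ωB97M-V/def2-TZVP//B3LYP-D3(BJ)/def2-SVP in the gas phase and the energies are given in electronic energy, unless something else is named; a barrier is counted from the reactant at its lowest located minimum. The blind forecast that the tert-butoxy member would have the lower barrier holds: the barrier in electronic energy above the reactant at its lowest located minimum at ωB97M-V/def2-TZVP//B3LYP-D3(BJ)/def2-SVP in the gas phase for the tert-butoxy member, 26.5 kcal/mol, is lower than that for the (trimethylsilyl)methyl member, 32.9 kcal/mol. On the size of the gap, the blind forecast of 3.0 kcal/mol for the gap by which the tert-butoxy member would lie below the other, both barriers taken in electronic energy above the reactant at its lowest located minimum at ωB97M-V/def2-TZVP//B3LYP-D3(BJ)/def2-SVP in the gas phase, came out 3.4 kcal/mol too small. The barrier in electronic energy above the reactant at its lowest located minimum at ωB97M-V/def2-TZVP//B3LYP-D3(BJ)/def2-SVP in the gas phase of the (trimethylsilyl)methyl member lies 6.4 kcal/mol above that of the tert-butoxy member.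

On to the two transition states. C1 carries the group, and C1-C3 is the bond that breaks there, the one to look at next. Bond orders are Wiberg bond orders in the IAO basis, at B3LYP-D3(BJ)/def2-SVP. For this bond, C1-C3 has made 46% of its change in bond order at the transition state of the tert-butoxy member, while C1-C3 has made 41% of its change in bond order at the transition state of the (trimethylsilyl)methyl member. As for where each saddle point sits along the path, the transition state is central in both members.

At the product end of the step, the reaction energy in electronic energy between the separate, relaxed molecules of the two sides at ωB97M-V/def2-TZVP//B3LYP-D3(BJ)/def2-SVP in the gas phase for the tert-butoxy member, -12.4 kcal/mol, and that for the (trimethylsilyl)methyl member, -12.1 kcal/mol, are about the same.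

And from the geometry calculation alone, the barrier in electronic energy above the reactant at its lowest located minimum at B3LYP-D3(BJ)/def2-SVP in the gas phase for the (trimethylsilyl)methyl member, 30.3 kcal/mol, is higher than that for the tert-butoxy member, 23.4 kcal/mol.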